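The drawn structures come first: `c1(C(/[CH:6]=[CH:1]/c2ccc(n2C)/C=C/C(=O)NO)=O)cccc(Cl)c1.[CH:7]1=[CH:5]C[CH:2]=[CH:9]1>>[C@@H:2]12[C@@H:1]([C@@H:6](C(=O)c3cc(Cl)ccc3)[C@@H:5]([CH:7]=[CH:9]1)C2)c1ccc(n1C)/C=C/C(=O)NO`. The substrate is built on a five-membered ring with a methyl group on its nitrogen. One ring carbon beside that nitrogen carries a side chain ending in a hydroxamic acid. The other carbon beside the nitrogen bears C1, which is double-bonded to C6, and C6 is joined to a ketone carbonyl that also holds a chlorinated benzene ring. The cyclopentadiene has its double bonds at C2-C9 and C7-C5, and a methylene group joins C2 and C5. Between the two drawn sides, C1-C2 and C6-C5 form, C1-C6, C2-C9 and C7-C5 each drop to a single bond, and C9-C7 turns into a double bond. The product holds a ring through C1, C6, C5, C7, C9 and C2, bridged by that methylene group.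

The reaction is a Diels-Alder reaction.

The forecaster saw the structures, the bonds that change, the method and the questions, and no number. The forecaster reasoned that both new bonds would form in one asynchronous step. It argued that the aryl ketone would lower the acceptor orbital of the double bond. It expected the largest coefficient of that orbital to sit on C1, with C1-C2 running ahead of C6-C5. In the forecaster's view the donor ring on C1 would stabilise the reactant and make C1 less electrophilic. It reasoned that this conjugation would be partly lost at the transition state. The forecaster judged that substitution at C1 should keep C1-C2 from becoming very short. It concluded that the asynchrony should be moderate. For the barrier, the forecaster assumed that the cyclopentadiene would react readily with simple enones. It expected the donor on C1 and the twisted framework to add to the barrier. The forecaster thought that dispersion contact between the diene and the large aromatic groups would return part of that cost.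

The source of both energies and geometries is a neural network potential, OrbMol v2. The potential stands in for ωB97M-V with def2-TZVPD. Energies and geometries both include a correction from a small network taught on related steps at the potential's target DFT level. Numbers mean gas-phase electronic energy, counted from the separated molecules. In the calculation the reaction has an 11.3 kcal/mol barrier; the blind guess of 12.0 kcal/mol for the barrier proved 0.7 kcal/mol too high. For the step as a whole the calculation yields an energy of reaction of -26.6 kcal/mol between the isolated, relaxed molecules of the two sides. A single starting conformer underlies the barrier.

Now the saddle point itself. In what comes next, Wiberg bond orders and charges were computed with GFN2-xTB. The new bonds carry a bond order of 0.37 for C1-C2 in the transition structure and a bond order of 0.26 for C6-C5. The double bond of the substrate shows a bond order of 1.38 for C1-C6. Within the diene unit the figures are a bond order of 1.43 for C2-C9, a bond order of 1.40 for C9-C7 and a bond order of 1.48 for C7-C5. Between the partners, the substrate has taken up electron density at the saddle point, and the cyclopentadiene has given up electron density at the saddle point. For comparison, the product has C1-C2 of length 1.57 Å at the path's product end and C6-C5 at 1.57 Å at the end of the path. As to distance, the optimised structure of the saddle point has C1-C2 of length 2.10 Å in the transition state; the guess of 2.13 Å for C1-C2 came out 0.03 Å too long. For the other new bond the same structure shows a C6-C5 separation of 2.30 Å at the saddle, and the guess of 2.42 Å for C6-C5 ended up 0.12 Å too long. The carbonyl group on the alkene lies under the diene (endo), and the other approach is not told here.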